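In the drawing `C[N+:3](=[CH2:1])[CH-:9]/[C:8](C)=[C:2](/Cl)[CH3:4]>>C[N:3]([CH3:1])/[CH:9]=[C:8](/C)[C:2](Cl)=[CH2:4]`, C1 is a methylene end doubly bonded to N3, and N3 also bears a methyl group and C9. C4, which carries H4, belongs to a methyl group on C2, and C2 also bears the chlorine. As drawn, from left to right, this step is a [1,6] shift of hydrogen from a methyl group, cis to the dipole on the far carbon of the vinyl group, to the methylene end of a vinyl azomethine ylide, giving an N-methyl-1-aminodiene. The reactant has a formal positive charge on N3 and a formal negative charge on C9, and C9 bears one hydrogen and is joined to C8, which carries a methyl group and is doubly bonded to C2. In this step H4-C4 breaks and H4-C1 forms. C4-C2 and C8-C9 each rise to a double bond, while C2-C8 and N3-C1 each drop to a single bond. The product `[CH2:4]=[C:2](Cl)/[C:8](C)=[CH:9]\[N:3](C)[CH3:1]` is neutral, with C1 now a second methyl group on N3 and C4 a methylene end on C2. Both barriers count from the reactant at its lowest located minimum, at B3LYP-D3(BJ)/def2-SVP in the gas phase, with geometries and harmonic frequencies of that level; in this class one molecule passes through the saddle point. To the electronic barrier is added the change in zero-point energy, the energy that a molecule's vibrations keep even at absolute zero. On this step a correction of -1.7 kcal/mol links the electronic barrier, 3.6 kcal/mol, to the barrier with zero-point energy, 1.9 kcal/mol. 127 of this class's steps give a median correction of -1.6 kcal/mol; their middle four fifths span -2.1 kcal/mol to -1.2 kcal/mol; the step told here lies inside that range. A margin of 0.5 kcal/mol around the electronic barrier less 1.6 kcal/mol took in at least four in five of these steps: keep it for a further step. On this step the rule predicts 2.0 kcal/mol, the calculation finds 1.9 kcal/mol, 0.1 kcal/mol away, inside the margin.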